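`C[C:7](=[O:4])[C:2](C(F)(F)F)=[C:1]=[O:8].[CH:10]#[CH:5]>>C[c:7]1[o:4][cH:10][cH:5][c:1](=[O:8])[c:2]1C(F)(F)F`

`C[C:7](=[O:4])[C:2](c1ccncc1)=[C:1]=[O:8].[CH:10]#[CH:5]>>C[c:7]1[o:4][cH:10][cH:5][c:1](=[O:8])[c:2]1-c1ccncc1`

One class holds both reactions shown: taken from left to right as drawn, either one is a [4+2] cycloaddition of an alpha-oxoketene with an alkyne to a 4H-pyran-4-one.

Same in both: one partner on the left-hand side is the alkyne, C10 triple-bonded to C5. The other partner has the same chain in each member: a methyl group on C7, C7 double-bonded to O4, C7 single-bonded to C2, C2 double-bonded to C1, and C1 double-bonded to O8. The left-hand side of the trifluoromethyl member and of the 4-pyridyl member is two separate molecules. The right-hand side is one molecule, a six-membered ring running O4, C10, C5, C1, C2, C7, with O8 on C1 as a ring ketone. Two bonds form that the left-hand side does not have: O4-C10 and C1-C5. Nothing breaks. Drawn bond orders change as well: C7-C2 rises to a double bond, O4-C7 drops to a single bond, and C2-C1 drops to a single bond. C10-C5 is triple on the left-hand side and double on the right-hand side. The one changed group is the substituent on C2: the trifluoromethyl group in the trifluoromethyl member, the 4-pyridyl group in the 4-pyridyl member. On each side it sits on C2, an atom whose bonds change, and C2 is next to C1, an end of the new bond C1-C5.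

The same structures, optimised at B3LYP-D3(BJ)/def2-SVP, are used for both kinds of energy, and the harmonic frequencies come from that level; either member's reaction energy is a difference between the separate, relaxed molecules of the two sides: right-hand side less left-hand side; the four reaction energies are computed at B3LYP-D3(BJ)/def2-SVP for the gas phase; lower means further towards the negative; at 1.0 kcal/mol or less apart, two reaction energies are too close to call; each free energy is that of ideal gases at 1 atm and 298.15 K; where two molecules become one, the free motion of two is traded for vibration in one, and the entropy so lost puts the reaction energy in free energy above the electronic one.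

The trifluoromethyl member has a reaction energy of -63.4 kcal/mol in electronic energy, the 4-pyridyl member one of -65.7 kcal/mol, so that the 4-pyridyl member lies 2.3 kcal/mol lower.

For the reaction energy in free energy the calculation returns -45.9 kcal/mol for the trifluoromethyl member and -47.3 kcal/mol for the 4-pyridyl member: a difference of 1.4 kcal/mol, and the 4-pyridyl member lies lower.

The difference, the 4-pyridyl member's reaction energy less the trifluoromethyl member's, is itself a reaction energy: that of a formal exchange, the 4-pyridyl member's reaction run forwards and the trifluoromethyl member's run backwards.

From electronic energy to free energy, +17.5 kcal/mol is the shift of the trifluoromethyl member's reaction energy and +18.4 kcal/mol that of the 4-pyridyl member's; the difference was -2.3 kcal/mol and becomes -1.4 kcal/mol: a change of 0.9 kcal/mol.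

The count for this class covers 333 pairs built from 229 reactions: 0.5 kcal/mol is the median size of a difference's change, 18.8 kcal/mol that of a reaction energy's shift; in eight pairs out of ten the change is 1.1 kcal/mol or less; ranking is possible in electronic energy for 217 pairs: in free energy the ranking comes out the same in 201, opposite in none, too close to call in 16; that count includes this pair.

Looking ahead to the next pair of this class, the difference in free energy can be put equal to the one in electronic energy, a rule that is off by 1.1 kcal/mol or less eight times out of ten; in 201 of the 217 ranked pairs the lower member stays the same; for a single reaction energy the median shift is 18.8 kcal/mol, two times the difference's 0.5 kcal/mol or more; what is measured is the change of the kind of energy, not the error of the harmonic treatment.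

This pair's own difference changes by 0.9 kcal/mol between the two settings, within the rule's 1.1 kcal/mol; the 4-pyridyl member stays the lower member, in electronic energy and in free energy.

How often such an estimate holds was counted on some computed cases of the class; for further cases it may hold less often.

B3LYP-D3(BJ)/def2-SVP puts the electronic reaction energies too low: on the same geometries ωB97M-V/def2-TZVP gives -56.4 kcal/mol for the trifluoromethyl member and -59.5 kcal/mol for the 4-pyridyl member.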